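Let us begin with what we can read off the board. We have two reactions with one partner in common, the aldehyde `CC(C)[CH:7]=[O:8]`, whose C7 carries an isopropyl group and whose O8 is the carbonyl oxygen. The other partner is a ketene: `CC(C)[CH:6]=[C:4]=O` in the isopropyl member and `O=[C:4]=[CH:6]F` in the fluoro member. The one change is the group on C6, and we note that C6 is itself a reacting atom. In both members C6-C7 forms and C4-O8 forms. C6-C4 drops to a single bond, and C7-O8 drops to a single bond. The products, `CC(C)[C@@H]1OC(=O)[C@H]1C(C)C` and `CC(C)[C@@H]1OC(=O)[C@H]1F`, each contain a four-membered ring.

Before any numbers, we go through a blind forecast. The forecaster reasoned that fluorine on C6 would pull electron density out of the ketene and make C4 a better acceptor for O8. The forecaster expected the isopropyl group to feed electron density toward C4, and it thought that this would make the ketene a poorer electrophile. The forecaster thought that the small fluorine would approach the isopropyl group on C7 at almost no penalty. The forecaster expected two branched groups on C6 and C7 to meet in awkward eclipsing contacts as the ring forms, though in the drawn product they are trans and do not eclipse each other. The forecaster concluded that both effects would point one way, and that the fluoro member should have the lower barrier. It also expected the gap to exceed what the electronic effect alone would give.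

The level is ωB97M-V/def2-TZVP//B3LYP-D3(BJ)/def2-SVP in the gas phase and the energies are given in electronic energy, unless something else is named; a barrier is counted from the separated molecules. On the direction of the effect, the blind forecast that the fluoro member would have the lower barrier holds: the barrier in electronic energy above the separated molecules at ωB97M-V/def2-TZVP//B3LYP-D3(BJ)/def2-SVP in the gas phase for the fluoro member, 11.3 kcal/mol, is lower than that for the isopropyl member, 22.2 kcal/mol. The blind forecast of 5.0 kcal/mol for the gap by which the fluoro member would lie below the other, both barriers taken in electronic energy above the separated molecules at ωB97M-V/def2-TZVP//B3LYP-D3(BJ)/def2-SVP in the gas phase, came out 5.9 kcal/mol too small. Going from the fluoro member to the isopropyl member, the barrier in electronic energy above the separated molecules at ωB97M-V/def2-TZVP//B3LYP-D3(BJ)/def2-SVP in the gas phase of the isopropyl member lies 10.9 kcal/mol above that of the fluoro member.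

Now we turn to the transition state of each member. By bond order is meant the Wiberg bond order in the IAO basis, by charge the IAO charge, at B3LYP-D3(BJ)/def2-SVP. Where on the path do we stand? The transition state is early in both members. How far have the two new bonds come? The mean share of their change in bond order that the two forming bonds have made at the transition state of the isopropyl member, 38%, is larger than that at the transition state of the fluoro member, 30%. How evenly do they change? The isopropyl member shows a synchronicity of 0.80 at the transition state of the isopropyl member, and the fluoro member shows a synchronicity of 0.75 at the transition state of the fluoro member.

Next we go to the atoms, beginning with the bond that involves the carbon carrying the change. At the two ends of C6-C7, the charge on C6 at the transition state of the isopropyl member, -0.31 e, is more negative than that at the transition state of the fluoro member, -0.05 e, and the charge on C7 at the transition state of the fluoro member, 0.23 e, and that at the transition state of the isopropyl member, 0.23 e, are about the same. Then we take the two ends of C4-O8, where the charge on C4 at the transition state of the fluoro member, 0.41 e, is more negative than that at the transition state of the isopropyl member, 0.44 e, and the charge on O8 at the transition state of the isopropyl member, -0.38 e, is more negative than that at the transition state of the fluoro member, -0.35 e.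

Where does each step end? The reaction energy in electronic energy between the separate, relaxed molecules of the two sides at ωB97M-V/def2-TZVP//B3LYP-D3(BJ)/def2-SVP in the gas phase for the fluoro member, -45.8 kcal/mol, is lower than that for the isopropyl member, -36.2 kcal/mol. And what do the barriers look like at the level of the geometries? The barrier in electronic energy above the separated molecules at B3LYP-D3(BJ)/def2-SVP in the gas phase for the fluoro member, 8.0 kcal/mol, is lower than that for the isopropyl member, 18.8 kcal/mol.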